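Look at the groups around the reacting atoms in `C[N+:4](C)([CH2:2][CH3:6])[CH-:8][c:1]1ccc(C#N)cc1>>[CH2:6]=[CH2:2].C[N:4](C)[CH2:8][c:1]1ccc(C#N)cc1`. What do you see at N4? It carries a formal plus charge and four carbon substituents: two methyl groups, the ethyl group through C2, and C8. Bonded to it, C8 carries the formal minus charge, one hydrogen and the ring through C1, and the ring carbon opposite C1 bears the cyano group. At the end of the ethyl group stands C6, a methyl carbon, and one of its three hydrogens is named H6. The step drawn here, read from left to right, is an alpha',beta elimination of a free ammonium ylide over five centres, the ylide carbon taking the beta hydrogen, giving an alkene and a tertiary amine. Which bonds change? Watch H6: the H6-C6 bond breaks and the H6-C8 bond forms. The C2-N4 bond breaks in the same step. C6-C2 rises to a double bond, and those two carbons leave as ethene, `[CH2:6]=[CH2:2]`. What is new in the other product, `C[N:4](C)[CH2:8][c:1]1ccc(C#N)cc1`? N4 has lost its formal charge and bears three carbons, and C8 has lost its formal charge and is now a methylene carrying the former H6. Counted from the reactant at its lowest located minimum: electronic energies, gas phase, geometries from B3LYP-D3(BJ)/def2-SVP throughout. This step's barrier reads 13.2 kcal/mol at B3LYP-D3(BJ)/def2-SVP and 22.3 kcal/mol at ωB97M-V/def2-TZVP, a move by +9.1 kcal/mol. Computed alike, 35 steps of its class show a median move of +9.1 kcal/mol; eight of ten of those steps lie between +6.4 kcal/mol and +10.0 kcal/mol: this step lies inside that span. The ωB97M-V/def2-TZVP barrier of a next step computed alike is estimated from its B3LYP-D3(BJ)/def2-SVP barrier by adding the class's median, and 2.7 kcal/mol is the allowance: the sum lay that near in eight of ten or more of the steps counted. Taken as it is, this step's barrier at B3LYP-D3(BJ)/def2-SVP misses the one at ωB97M-V/def2-TZVP by 9.1 kcal/mol; adding the median gives 22.3 kcal/mol and leaves 0.0 kcal/mol: within the allowance. The 35 steps counted include this step.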